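Begin with what the drawings allow. The 2-methoxyphenyl member runs `COc1ccccc1[C@H:8]1[O:3][C:4](=O)[C:2]1(C)C>>COc1ccccc1[CH:8]=[C:2](C)C.O=[C:4]=[O:3]`, and the 3-furyl member runs `C[C:2]1(C)[C:4](=O)[O:3][C@@H:8]1c1ccoc1>>C[C:2](C)=[CH:8]c1ccoc1.O=[C:4]=[O:3]`. Each reactant is built on a ring of four atoms. Two methyl groups sit on C2, C4 carries the carbonyl oxygen, O3 joins C4 to C8, and C8 holds a hydrogen and the group that varies. That group is the one change between the two reactions, a 2-methoxyphenyl in one and a 3-furyl in the other, and it stands directly on a reacting atom. In the same step C8-O3 breaks and C2-C4 breaks, C2-C8 rises to a double bond, and O3-C4 rises to a double bond as the carbon dioxide leaves.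

What has to be known? Does the change on C8 touch the barrier at all, and by how much? Does it alter which breaking bond has come further at the transition state? Does it reach the charges on the ring atoms, or the energy at which the step ends?

Energies need a convention before they mean anything: what follows is electronic energy at ωB97M-V/def2-TZVP on geometries from B3LYP-D3(BJ)/def2-SVP in the gas phase wherever nothing else is named, with each barrier counted from the reactant at its lowest located minimum. On the barrier, from the 3-furyl member to the 2-methoxyphenyl member the barrier in electronic energy above the reactant at its lowest located minimum at ωB97M-V/def2-TZVP//B3LYP-D3(BJ)/def2-SVP in the gas phase goes up by 4.6 kcal/mol, from 39.4 kcal/mol to 44.0 kcal/mol.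

A gap in energy says nothing about the structures at the top of each path. Those have to be looked at one member at a time, and progress along a bond needs a definition: bond orders are Wiberg bond orders in the IAO basis and charges are IAO charges, at B3LYP-D3(BJ)/def2-SVP. Where does each transition state lie along its path? The transition state is central in both members.

The group sits on C8. The bond to ask about next is C8-O3, held against C2-C4. Which of the two has come further in the 2-methoxyphenyl member? At the transition state of the 2-methoxyphenyl member, C2-C4 is less advanced than C8-O3. The 3-furyl member needs its own check: at the transition state of the 3-furyl member, C2-C4 is less advanced than C8-O3.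

Do the remaining measures at the transition state separate the two members? The calculation finds that the two members are about the same in the mean share of their change in bond order that the two breaking bonds have made, the charge on C2, the charge on C8, the charge on O3, the charge on C4 and the synchronicity, all at the transition state.

Where does each step end? The reaction energy in electronic energy between the separate, relaxed molecules of the two sides at ωB97M-V/def2-TZVP//B3LYP-D3(BJ)/def2-SVP in the gas phase for the 2-methoxyphenyl member, -6.2 kcal/mol, is higher than that for the 3-furyl member, -9.3 kcal/mol.

One check remains, on how far the effect hangs on the level of theory. The barrier in electronic energy above the reactant at its lowest located minimum at B3LYP-D3(BJ)/def2-SVP in the gas phase for the 2-methoxyphenyl member, 37.2 kcal/mol, is higher than that for the 3-furyl member, 32.6 kcal/mol.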